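At the reactant end of the path, before any bond has started to change, the two reactants are separate molecules: the sulfine `CC(C)/C=[S+]/[O-]` and the alkene `C=Cc1ccccc1F`. With its reacting atoms labelled, the reaction as drawn is `CC(C)/[CH:8]=[S+:7]/[O-:9].Fc1ccccc1[CH:3]=[CH2:2]>>CC(C)[C@H:8]1[S:7][O:9][CH2:2][C@@H:3]1c1ccccc1F`. As drawn, from left to right, this step is a 1,3-dipolar cycloaddition of a sulfine (a thiocarbonyl oxide) to an alkene.

In the sulfine, the three reacting atoms form the chain C8, S7, O9. C8 is drawn with a double bond to S7, and S7 carries a formal positive charge. O9 is joined to S7 by a single bond and carries a formal negative charge. C8 holds one hydrogen and an isopropyl group, attached through the branching carbon of that group. The alkene contributes two reacting atoms, C3 and C2, joined by a double bond. C2 is the methylene end, with two hydrogens and no other substituent. C3 holds one hydrogen and a phenyl ring, and that ring bears a fluorine in the ortho position, on the ring carbon next to the one attached to C3.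

Two bonds form in this step. C8-C3 forms between the carbon of the sulfine that bears the isopropyl group and the carbon of the alkene that bears the fluorophenyl group. O9-C2 forms between the oxygen of the sulfine and the methylene end of the alkene. C8-S7 drops to a single bond, and C3-C2 drops to a single bond. S7-O9 is drawn as a single bond on both sides of the reaction. The formal charges on S7 and O9 are absent from the product as drawn.

The product `CC(C)[C@H:8]1[S:7][O:9][CH2:2][C@@H:3]1c1ccccc1F` is a neutral five-membered ring of one sulfur, one oxygen and three carbons. Going round it from sulfur, the ring runs S7, O9, C2, C3, C8 and back to S7. S7 bears no substituent in the product, and C2 is a ring methylene. The isopropyl group stands on C8 and the fluorophenyl group on C3, two neighbouring ring atoms, and both of these carbons are drawn as stereocentres with a defined configuration. At the saddle point the reacting atoms form a ring of five atoms, and the shape of the transition state is exo.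

How far a bond has come means the share that it has made of its change in Wiberg bond order between the path's two ends; energies are electronic, at B3LYP-D3(BJ)/def2-SVP, in the gas phase, counted from the complex of the two partners. The step has a barrier of 18.2 kcal/mol and a reaction energy of -31.7 kcal/mol. The saddle point in numbers: C8-C3 2.32 Å (bond order 0.33) and O9-C2 2.01 Å (bond order 0.41). On the mean the two forming bonds have come 38% of their way at the saddle point; the 299 steps of its class computed alike show a median of 37%, eight of ten between 33% and 39%: this step lies at the upper edge of that span, within a point of its end. Up to a reaction energy of -30.6 kcal/mol, their median, these steps make up the more downhill half, with saddle points at a median of 36%; the other half at 38%: in this class the bonds have come less far at the saddle points of the more downhill steps; this step is of the more downhill half. Taken class by class, 87 classes computed alike: the classes' saddle points lie at a median of 27% in the third with the most downhill median reaction energies (-107.9 kcal/mol to -31.5 kcal/mol), 39% in the middle third, 51% in the third at the uphill end (-9.5 kcal/mol to +39.7 kcal/mol); this step's class, at -30.6 kcal/mol, belongs to the middle third; for related steps textbooks know this direction, the more downhill the earlier the saddle point, as the Hammond postulate. Eight of ten or more of the steps of this step's class keep within 4 points of its median; allow for as much on a next step of the class; less far the more downhill that next step is. The def2-SVP basis is too small for the bonds of oxidised sulfur. With the geometries unchanged, a better level, ωB97M-V/def2-TZVP, gives this step a barrier of 26.1 kcal/mol and a reaction energy of -26.7 kcal/mol. At ωB97M-V/def2-TZVP the median reaction energy for this step's class would be about -27 kcal/mol in place of -30.6 kcal/mol.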